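`C1CC1C1CC[C:7](=[O+:8][O-:2])CC1`

The reactant is built on a six-membered carbon ring. C7 is a ring carbon between two methylene groups, and it carries a chain of two oxygens. O8 is bonded to C7 and bears the formal positive charge, while O2 is the outer end of the chain and bears the formal negative charge. The ring carbon across from C7 holds a cyclopropyl group.

The step reads `C1CC1C1CC[C:7](=[O+:8][O-:2])CC1>>C1CC1C1CC[C:7]2(CC1)[O:2][O:8]2`. As drawn, from left to right, this step is a closure of a carbonyl oxide to a dioxirane. C7-O2 forms, and C7-O8 drops to a single bond. The product carries a three-membered ring of one carbon and two oxygens.

How high is the barrier of this step, and from which point is it counted? Unless the sentence names something else, read every energy as electronic energy at ωB97M-V/def2-TZVP on geometries from B3LYP-D3(BJ)/def2-SVP in the gas phase and every barrier as measured from the reactant at its lowest located minimum. The calculation finds a barrier of 19.4 kcal/mol in electronic energy above the reactant at its lowest located minimum at ωB97M-V/def2-TZVP//B3LYP-D3(BJ)/def2-SVP in the gas phase.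

From where else can the count begin? The path itself opens at a minimum of its own. Counted from that point, the step has a barrier of 19.3 kcal/mol in electronic energy above the minimum at the reactant end of the path at ωB97M-V/def2-TZVP//B3LYP-D3(BJ)/def2-SVP in the gas phase.

What do other levels make of the same saddle point? With the saddle point and the minima on both sides kept as optimised at B3LYP-D3(BJ)/def2-SVP, the barrier in electronic energy above the reactant at its lowest located minimum in the gas phase comes to 22.1 kcal/mol at B3LYP-D3(BJ)/def2-SVP, 21.9 kcal/mol at ωB97X-D/6-311+G(d,p), 21.7 kcal/mol at ωB97X-D/def2-TZVP and 19.4 kcal/mol at ωB97M-V/def2-TZVP.

How far do two of these values shift? In electronic energy in the gas phase, the change from B3LYP-D3(BJ)/def2-SVP to ωB97X-D/6-311+G(d,p)//B3LYP-D3(BJ)/def2-SVP moves the barrier, counted from the reactant at its lowest located minimum, by 0.2 kcal/mol: the two values count as about the same. In electronic energy in the gas phase, the change from B3LYP-D3(BJ)/def2-SVP to ωB97X-D/def2-TZVP//B3LYP-D3(BJ)/def2-SVP moves the barrier, counted from the reactant at its lowest located minimum, by 0.4 kcal/mol: the two values count as about the same.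

Does a surrounding medium move the barrier? Start with the first solvent, under each of its two continuum models. The barrier, counted from the reactant at its lowest located minimum, moves by 0.2 kcal/mol on the way from the gas phase into a conductor-like polarizable continuum model of acetonitrile, at B3LYP-D3(BJ)/def2-SVP, in electronic energy: the two values count as about the same. The barrier, counted from the reactant at its lowest located minimum, moves by 0.0 kcal/mol on the way from the gas phase into the SMD (solvation model based on density) continuum model of acetonitrile, at B3LYP-D3(BJ)/def2-SVP, in electronic energy: the two values count as about the same.

The second solvent comes next, again under two models. The barrier, counted from the reactant at its lowest located minimum, moves by 0.0 kcal/mol on the way from the gas phase into a conductor-like polarizable continuum model of toluene, at B3LYP-D3(BJ)/def2-SVP, in electronic energy: the two values count as about the same. The barrier, counted from the reactant at its lowest located minimum, moves by 0.0 kcal/mol on the way from the gas phase into the SMD (solvation model based on density) continuum model of toluene, at B3LYP-D3(BJ)/def2-SVP, in electronic energy: the two values count as about the same.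

Where does the step lead? The step shows a reaction energy that comes to -21.0 kcal/mol in electronic energy between the minima at the two ends of the path at B3LYP-D3(BJ)/def2-SVP in the gas phase. The step has a reaction energy that comes to -25.5 kcal/mol in electronic energy between the minima at the two ends of the path at ωB97M-V/def2-TZVP//B3LYP-D3(BJ)/def2-SVP in the gas phase.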